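Here is the step as drawn: `CS(=O)(=O)[N:7]=[N+:6]=[N-:2].c1coc([C:4]#[CH:9])c1>>CS(=O)(=O)[n:7]1[n:6][n:2][c:4](-c2ccco2)[cH:9]1`. On the azide side, the methylsulfonyl group sits on N7, and N2 at the other end of the azide bears no group. On the alkyne side, C4 bears the furan ring and C9 bears a hydrogen. N7-C9 and N2-C4 are the two new bonds, and each joins an end of the azide to an end of the alkyne. The product is a ring of five atoms with the sulfonyl group on one nitrogen and the furan on a carbon. As drawn, from left to right, this step is a 1,3-dipolar cycloaddition of an azide to an alkyne.

A synthetic chemist wants one height for this step, yet the same saddle point can be quoted as several numbers. Which kind of energy is being quoted? From what starting point is it counted? How far apart do those numbers lie?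

Here the level is ωB97M-V/def2-TZVP//B3LYP-D3(BJ)/def2-SVP in the gas phase, energies are told in electronic energy and a barrier is measured from the separated molecules, save where something else is named. Starting from the bare electronic energy, the step faces a 19.0 kcal/mol barrier at ωB97M-V/def2-TZVP//B3LYP-D3(BJ)/def2-SVP in the gas phase, in electronic energy, above the separated molecules. Bringing in zero-point energy, the step shows a 19.7 kcal/mol barrier at ωB97M-V/def2-TZVP//B3LYP-D3(BJ)/def2-SVP in the gas phase, in electronic energy with zero-point energy, above the separated molecules. Enthalpy is the next kind of energy, and there the step shows a 19.4 kcal/mol barrier at ωB97M-V/def2-TZVP//B3LYP-D3(BJ)/def2-SVP in the gas phase, in enthalpy, above the separated molecules. Free energy comes next, and the harmonic treatment gives a 32.2 kcal/mol barrier at ωB97M-V/def2-TZVP//B3LYP-D3(BJ)/def2-SVP in the gas phase, in free energy (harmonic, 1 atm), above the separated molecules. The barrier, counted from the separated molecules, rises by 13.2 kcal/mol when free energy (harmonic, 1 atm) takes the place of electronic energy at B3LYP-D3(BJ)/def2-SVP in the gas phase.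

Soft vibrations get a second treatment. The treatment of low modes after Grimme places each vibration's entropy between that of a harmonic oscillator and that of a free rotor, closer to the rotor the softer the vibration, while zero-point energy and enthalpy stay harmonic. With that treatment the step shows a 33.2 kcal/mol barrier at ωB97M-V/def2-TZVP//B3LYP-D3(BJ)/def2-SVP in the gas phase, in free energy (low modes after Grimme, 1 atm), above the separated molecules. The standard state is the remaining thing to change. Changing it, the harmonic treatment gives a 30.3 kcal/mol barrier at ωB97M-V/def2-TZVP//B3LYP-D3(BJ)/def2-SVP in the gas phase, in free energy (harmonic, 1 M), above the separated molecules. With the low-mode treatment and the same change, the step shows a 31.3 kcal/mol barrier at ωB97M-V/def2-TZVP//B3LYP-D3(BJ)/def2-SVP in the gas phase, in free energy (low modes after Grimme, 1 M), above the separated molecules.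

Every number so far starts from the two molecules apart. The two partners also form a complex at the reactant end of the path, and that minimum is a starting point of its own. Counted from that complex, the step has a 23.3 kcal/mol barrier at ωB97M-V/def2-TZVP//B3LYP-D3(BJ)/def2-SVP in the gas phase, in electronic energy, above the complex of the two partners. In harmonic free energy, the same start gives a 26.2 kcal/mol barrier at ωB97M-V/def2-TZVP//B3LYP-D3(BJ)/def2-SVP in the gas phase, in free energy (harmonic, 1 atm), above the complex of the two partners. Counted from the complex of the two partners the barrier in electronic energy at B3LYP-D3(BJ)/def2-SVP in the gas phase is 7.3 kcal/mol higher than counted from the separated molecules. The depth of the complex is no sharp number here: in a double-zeta basis close partners borrow each other's basis functions, and that lowers both the complex and the transition state by a few kcal/mol against the separated molecules.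

Where does the step lead once the ring has closed? The step has a -61.8 kcal/mol reaction energy at B3LYP-D3(BJ)/def2-SVP in the gas phase, in electronic energy, between the minima at the two ends of the path. The path ends with a -63.5 kcal/mol reaction energy at ωB97M-V/def2-TZVP//B3LYP-D3(BJ)/def2-SVP in the gas phase, in electronic energy, between the minima at the two ends of the path.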